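`C[C:9]#[N+:6][N-:5]/[C:8](C)=[N:2]/c1ccc(C(F)(F)F)cc1`

One bond has to be made, C9-N2, and none has to be broken: `C[C:9]#[N+:6][N-:5]/[C:8](C)=[N:2]/c1ccc(C(F)(F)F)cc1>>C[c:9]1[n:6][n:5][c:8](C)[n:2]1-c1ccc(C(F)(F)F)cc1`. As drawn, from left to right, this step is a ring closure of an N-imidoyl nitrile imine to a 4H-1,2,4-triazole. The reactant is an open chain. At one end, C9 carries a methyl group and is triple-bonded to N6, which bears a formal plus charge. N6 is joined to N5, which bears a formal minus charge. These three atoms make up the nitrile imine part. N5 is singly bonded to C8, and C8 carries another methyl group and a double bond to N2. C8 and N2 make up the imidoyl part. N2 stands at the other end of the chain and carries the aryl group, a benzene ring with a trifluoromethyl group para to N2. The new bond C9-N2 joins the two ends of this chain. The product is a five-membered ring of two carbons and three nitrogens, and it is drawn with no formal charges. Written with localised bonds, it has C9-N6 as a double bond where the reactant has a triple bond. N5-C8 rises to a double bond. C8-N2 drops to a single bond. In the product, N2 is bonded to C9, C8 and the aryl group, while N5 and N6 carry no substituent. Every barrier is taken from the reactant at its lowest located minimum; the geometries are those optimised in the gas phase, and a solvent model enters by single-point energies on them; the level is B3LYP-D3(BJ)/def2-SVP throughout, and the kind of energy is electronic. This step has a barrier of 5.5 kcal/mol in the gas phase and one of 6.3 kcal/mol in a conductor-like polarizable continuum model of acetonitrile, and the shift is +0.8 kcal/mol. Looking at all 44 counted steps of this class, the shift of the barrier has +0.9 kcal/mol as its median and +0.3 kcal/mol to +1.4 kcal/mol as the span of eight in ten; this step is one of the counted; it lies within that span. Where a further step of this class comes in, to get the barrier in the conductor-like model of acetonitrile, add 0.9 kcal/mol to the one in the gas phase, the margin being 0.6 kcal/mol (so far does the span reach from its median); the margin tells how well the one medium's barrier can stand in for the other's, nothing on the continuum model's accuracy; more than half of the median shift is margin here (0.6 kcal/mol of 0.9 kcal/mol): the direction carries to a further step, the size much less so. For the step at hand, 5.5 kcal/mol plus 0.9 kcal/mol gives 6.4 kcal/mol, and the calculation in the conductor-like model of acetonitrile has 6.3 kcal/mol, a distance of 0.1 kcal/mol, inside the margin; had nothing been added, 0.8 kcal/mol would lie between the two.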